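The reactant end of the path holds a single molecule, a nitrile imine with every bond still as drawn on the left of this reaction: `C[C:8]([CH3:10])=[C:7](C)[N-:3][N+:4]#[C:6]C1CC1>>C[C:8](=[CH2:10])/[C:7](C)=[N:3]\[N:4]=[CH:6]\C1CC1`. As drawn, from left to right, this step is a [1,6] shift of hydrogen from a methyl group, cis to the dipole on the far carbon of the vinyl group, to the nitrile carbon of an N-vinyl nitrile imine, giving an azine. This shift is one of two rival steps of this nitrile imine, and this calculation does not show it to beat the other, ring closure to a 4H-pyrazole.

Read the left-hand side along its chain. The six atoms C10, C8, C7, N3, N4 and C6 are joined in that sequence. C10 is a methyl carbon on C8, and it carries H10, the atom that moves. C8 bears a second methyl group and is double-bonded to C7, which carries a methyl group of its own and N3. N3 has the formal negative charge and N4 the formal positive charge, and N4 is joined to C6 by a triple bond. C6 bears the cyclopropyl group and, at this end, no hydrogen.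

On the right-hand side stands the azine `[CH2:10]=[C:8](C)/[C:7](C)=[N:3]\[N:4]=[CH:6]\C1CC1`, with the former H10 on C6. H10-C6 forms and H10-C10 breaks. The drawing changes other bonds as well: C10-C8 rises to a double bond, C8-C7 drops to a single bond, and C7-N3 rises to a double bond. N4-C6 is drawn triple on the left and double on the right. C10 has become a methylene end, and N3 and N4 carry formal charges on the left only.

H10 has to pass from C10 to C6, and its two bonds are the ones to measure. The bond orders are of Wiberg's kind, in the IAO basis. Energies are given in electronic energy at B3LYP-D3(BJ)/def2-SVP in the gas phase and a barrier is counted from the minimum at the reactant end of the path, unless something else is named.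

The atom to look at is H10, with its bonds to C6 and C10: 27% into the stretch of the path in which the bonds change, the electronic energy at B3LYP-D3(BJ)/def2-SVP in the gas phase stands at 13.6 kcal/mol above the minimum at the reactant end of the path; H10-C6 is 1.74 Å long (bond order 0.12), H10-C10 is 1.13 Å long (0.82).

Where does the transition state lie? The transition state lies at 50% of the stretch of the path in which the bonds change.

How far have the bond changes come at that point? Judged by how far the bond changes have come at the transition state, 45% on average (under 40% early, over 60% late), the transition state is central; the per cent of the stretch says where it lies on the way, which is another measure.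

How high does the transition state stand? The calculation gives a barrier of 18.7 kcal/mol above the minimum at the reactant end of the path, in electronic energy at B3LYP-D3(BJ)/def2-SVP in the gas phase. Beside it stands a barrier of 22.0 kcal/mol above the minimum at the reactant end of the path, in electronic energy at ωB97M-V/def2-TZVP//B3LYP-D3(BJ)/def2-SVP in the gas phase. The path runs in one stage.

Now return to H10-C6 and H10-C10: 77% into the stretch of the path in which the bonds change, the electronic energy at B3LYP-D3(BJ)/def2-SVP in the gas phase stands at 7.9 kcal/mol above the minimum at the reactant end of the path; H10-C6 is 1.11 Å long (bond order 0.82), H10-C10 is 1.79 Å long (0.10). The path goes on beyond the point at 77% of that stretch: the energy there is still 31.7 kcal/mol above the minimum at the product end of the path. The step has a reaction energy that comes to -23.8 kcal/mol between the minima at the two ends of the path, in electronic energy at B3LYP-D3(BJ)/def2-SVP in the gas phase.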